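`C[C:6]#[N+:10][C-:9](c1ccco1)[CH:7]=[C:2](C)[CH3:1]>>C/[CH:6]=[N:10]/[C:9](c1ccco1)=[CH:7]\[C:2](C)=[CH2:1]`

`C[C:6]#[N+:10][C-:9](c1ccccc1F)[CH:7]=[C:2](C)[CH3:1]>>C/[CH:6]=[N:10]/[C:9](c1ccccc1F)=[CH:7]\[C:2](C)=[CH2:1]`

Each of the two reactions drawn here, read from left to right, is a [1,6] shift of hydrogen from a methyl group, cis to the dipole on the far carbon of the vinyl group, to the nitrile carbon of a C-vinyl nitrile ylide, giving a 2-azatriene.

In both reactions the same six-atom chain carries the change: C6, N10, C9, C7, C2 and C1, in that order. C6 is the nitrile carbon; it bears a methyl group and is bonded to N10, which carries the positive formal charge. C9 carries the negative formal charge and is bonded to N10 and to C7. C7 is doubly bonded to C2, and C2 bears two methyl groups, one of which is built on C1, the carbon that holds H1. Both members change the same bonds: H1-C6 forms and H1-C1 breaks, which carries one hydrogen from one end of the chain to the other. C1-C2 rises to a double bond, C7-C9 rises to a double bond, C6-N10 drops from a triple to a double bond, and C2-C7 drops to a single bond. The one group that is changed sits on C9, which lies two bonds from C6 and three bonds from C1: a furan ring, attached through the carbon next to its oxygen, in the 2-furyl member, and a benzene ring in the 2-fluorophenyl member. The ring of the 2-furyl member has five atoms; the ring of the 2-fluorophenyl member has six, with fluorine on the carbon next to the point of attachment. Each product is an open chain in which C6 bears the former H1 and its methyl group, and C9 still bears the ring.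

Both levels use one set of geometries, optimised at B3LYP-D3(BJ)/def2-SVP; a gap is called only where it is larger than 1.0 kcal/mol; electronic energy and the gas phase apply to every barrier here; both members' barriers are counted from the reactant at its lowest located minimum.

The 2-furyl member comes to a barrier of 14.9 kcal/mol at M06-2X/def2-TZVP, the 2-fluorophenyl member to one of 16.0 kcal/mol; between the two lies a gap of 1.1 kcal/mol, the 2-furyl member being the lower.

The barriers at ωB97M-V/def2-TZVP are 14.2 kcal/mol for the 2-furyl member and 15.2 kcal/mol for the 2-fluorophenyl member; with 1.0 kcal/mol between the two, the barriers are too close to call.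

From M06-2X/def2-TZVP to ωB97M-V/def2-TZVP the 2-furyl member's barrier moves by -0.7 kcal/mol and the 2-fluorophenyl member's by -0.8 kcal/mol: the gap (the 2-fluorophenyl member's barrier less the 2-furyl member's) goes from +1.1 kcal/mol to +1.0 kcal/mol and so moves by 0.1 kcal/mol.

Over 123 counted pairs, made of 113 reactions of this class, a gap moves by 0.1 kcal/mol in the median where a barrier moves by 0.9 kcal/mol (sizes alone), and by 0.4 kcal/mol or less in eight pairs of ten; taken over the 40 pairs whose gap is called at M06-2X/def2-TZVP: the same order at ωB97M-V/def2-TZVP in 38, the other order in none, too close to call in 2; this pair is one of those counted.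

Where a further pair of the class comes in, the gap at ωB97M-V/def2-TZVP is usually found within 0.4 kcal/mol of the gap at M06-2X/def2-TZVP; a barrier by itself moves by 0.9 kcal/mol in the median, at least twice as far as a gap (0.1 kcal/mol); what is counted is what the change of level does to a pair's gap, not the error of either level.

This pair's own move of the gap, 0.1 kcal/mol, lies within the 0.4 kcal/mol that covers eight cases of ten; the 2-furyl member has the lower barrier at M06-2X/def2-TZVP; at ωB97M-V/def2-TZVP the two are too close to call.

How often such an estimate holds was counted on some computed cases of the class; for further cases it may hold less often.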